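`O=[N+]([O-])c1cccc([C:4]#[CH:5])c1.C[S:8][OH:3]>>C[S@@:8]([C:4](c1cccc([N+](=O)[O-])c1)=[CH2:5])=[O:3]`

`Fc1c(F)c(F)c([C:4]#[CH:5])c(F)c1F.C[S:8][OH:3]>>C[S@:8]([C:4](c1c(F)c(F)c(F)c(F)c1F)=[CH2:5])=[O:3]`

Each of the two reactions drawn here, read from left to right, is a syn addition of a sulfenic acid to an alkyne over five centres, giving the vinyl sulfoxide.

Both reactions share one partner, methanesulfenic acid, in which the sulfur atom S8 carries a methyl group and the hydroxyl group made up of O3 and H3. Both also share the reacting part of the alkyne: the terminal carbon C5 bears one hydrogen and is triple-bonded to C4, and C4 bears an aromatic ring. The bond changes as drawn are identical in the two reactions. C5-H3 forms, which places the acid's hydrogen on the terminal alkyne carbon. C4-S8 forms, which joins sulfur to the alkyne carbon that bears the ring. O3-H3 breaks, and the single bond O3-S8 becomes a double bond. The triple bond C5-C4 becomes a double bond.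

The one group that is changed is the aromatic ring on C4, an atom that gains a bond. In the 3-nitrophenyl member, the ring is a benzene ring with a nitro group meta to the ring carbon attached to C4. In the pentafluorophenyl member, fluorine occupies all five of the other ring positions. Each product is a vinyl sulfoxide: C4 bears the ring and S8, C5 is a terminal methylene carbon that holds the former H3 and its original hydrogen, and S8 bears the methyl group, O3 and C4.

The level and the medium stay the same throughout: B3LYP-D3(BJ)/def2-SVP, in the gas phase; the two barriers have one kind of zero: the separated molecules; two barriers that lie 1.0 kcal/mol or less apart count as too close to call; the geometries come from B3LYP-D3(BJ)/def2-SVP for both kinds of energy, the harmonic frequencies from the same level; a free energy here means 298.15 K and an ideal gas at 1 atm for every molecule; two freely moving molecules have become one body at the saddle point, which trades translation and rotation for vibration, and the free energy counts this trade where the electronic energy does not.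

In electronic energy the calculation gives 6.2 kcal/mol for the 3-nitrophenyl member and 5.7 kcal/mol for the pentafluorophenyl member; the gap, 0.5 kcal/mol, is too close to call.

The barriers in free energy are 16.3 kcal/mol for the 3-nitrophenyl member and 15.2 kcal/mol for the pentafluorophenyl member: the pentafluorophenyl member has the lower one, by 1.1 kcal/mol.

With the change of the kind of energy the 3-nitrophenyl member's barrier moves by +10.1 kcal/mol and the pentafluorophenyl member's by +9.5 kcal/mol; taken as the pentafluorophenyl member's barrier less the 3-nitrophenyl member's, the gap is -0.5 kcal/mol in electronic energy and -1.1 kcal/mol in free energy, a move of 0.6 kcal/mol.

With 212 pairs of 169 reactions of this class counted, barriers move by 10.8 kcal/mol in the median, gaps by 0.3 kcal/mol, each taken without its sign; in eight of ten pairs the gap moves by 0.7 kcal/mol at most; of the 99 pairs whose gap is called in electronic energy, the order is kept in free energy by 86, turned round by none and too close to call for 13; the count holds this pair too.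

For a further pair of this class, the gap in free energy is usually found within 0.7 kcal/mol of the gap in electronic energy; against a gap's 0.3 kcal/mol, a barrier's own median move is 10.8 kcal/mol: twice as much or more; how true the harmonic treatment is lies outside these numbers.

This pair's own move of the gap, 0.6 kcal/mol, lies within the 0.7 kcal/mol of eight in ten; and an order that cannot be called in electronic energy is called in free energy: the lower barrier is the pentafluorophenyl member's.

How often such an estimate holds was counted on some computed cases of the class; for further cases it may hold less often.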